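`N#C[C:2]([CH:5]=[CH2:8])=[CH2:9].C[C:4](c1ccco1)=[S:6]>>C[C@@:4]1(c2ccco2)[CH2:9][C:2](C#N)=[CH:5][CH2:8][S:6]1`

`O=C[C:2]([CH:5]=[CH2:8])=[CH2:9].C[C:4](c1ccco1)=[S:6]>>C[C@:4]1(c2ccco2)[CH2:9][C:2](C=O)=[CH:5][CH2:8][S:6]1`

As drawn, from left to right, either reaction is a hetero-Diels-Alder reaction of a diene with a thiocarbonyl compound.

One change separates the two structures: C2 carries a cyano group in the cyano member and a formyl group in the formyl member. Each diene is a four-carbon chain running C9, C2, C5, C8, drawn with double bonds between C9 and C2 and between C5 and C8; C9 and C8 are methylene ends, and C5 carries one hydrogen. The partner is the same in both: a thioketone whose thiocarbonyl carbon C4 bears a methyl group and a furan ring and is double-bonded to sulfur S6. Two bonds form: C9-C4 forms between one diene end and the thiocarbonyl carbon, and C8-S6 forms between the other end and sulfur. No bond breaks outright. C9-C2 drops to a single bond, C5-C8 drops to a single bond, C4-S6 drops to a single bond, and C2-C5 rises to a double bond. The changed group sits on C2, an inner atom of the chain that takes on no new partner; C2 is directly bonded to C9, where a new bond forms, and lies two bonds from C8. Each product is a six-membered ring of S6, C4, C9, C2, C5 and C8, with its double bond between C2 and C5, the cyano or formyl group on C2, and C4 a stereocentre carrying the methyl group and the furan ring.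

Electronic energy and the level B3LYP-D3(BJ)/def2-SVP apply to every barrier here; for either member a barrier is the height above the separated molecules; both media use one set of geometries, optimised in the gas phase; a gap is called only where it is larger than 1.0 kcal/mol. The members are compared by their exo transition states, and the endo ones are left out.

The cyano member comes to a barrier of 7.9 kcal/mol in the gas phase, the formyl member to one of 6.7 kcal/mol; the gap is 1.2 kcal/mol, and the lower barrier is the formyl member's.

In a conductor-like polarizable continuum model of acetonitrile the barrier is 9.4 kcal/mol for the cyano member and 8.2 kcal/mol for the formyl member, a gap of 1.2 kcal/mol with the formyl member as the lower.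

The change from the gas phase to the conductor-like model of acetonitrile moves the cyano member's barrier by +1.5 kcal/mol and the formyl member's by +1.5 kcal/mol: taken as the formyl member's barrier less the cyano member's, the gap is -1.2 kcal/mol before the change and after, the same to the tenth.

With 80 pairs of 107 reactions of this class counted, the same change of medium moves a barrier by 0.8 kcal/mol in the median and a pair's gap by 0.4 kcal/mol, sizes without sign; eight of ten gaps move by 0.7 kcal/mol or less; of the 57 pairs whose gap is called in the gas phase, the order in the conductor-like model of acetonitrile is the same in 55, the reverse in none and too close to call in 2; the class's count takes in this pair too.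

Where a further pair of the class comes in, carry the gap over from the gas phase to the conductor-like model of acetonitrile unchanged and allow 0.7 kcal/mol, which covers eight cases of ten; against a gap's 0.4 kcal/mol, a barrier's own median move is 0.8 kcal/mol: twice as much or more; what is counted is what the change of medium does to a pair's gap, not the error of the continuum model.

The gap of this pair moves by 0.0 kcal/mol, which lies within the 0.7 kcal/mol that covers eight cases of ten; the pair's order holds: the formyl member has the lower barrier in the gas phase and in the conductor-like model of acetonitrile.

How often such an estimate holds was counted on some computed cases of the class; for further cases it may hold less often.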